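The ketene carries a methoxy group on one of its two cumulated carbons, and the alkene is a cyclopropene whose double bond lies inside a three-membered ring: `CO[CH:2]=[C:9]=O.C1[CH:3]=[CH:1]1>>CO[C@H:2]1[C:9](=O)[C@@H:3]2C[C@H:1]12`. As drawn, from left to right, this step is a [2+2] cycloaddition of a ketene with an alkene to a cyclobutanone.

In the ketene `CO[CH:2]=[C:9]=O`, C2 bears the methoxy oxygen and one hydrogen and is doubly bonded to C9. C9 bears no hydrogen; its second double bond goes to the ketene oxygen. In the cyclopropene `[CH:1]1=[CH:3]C1`, C1 and C3 are joined by the double bond. Each of them bears one hydrogen, and each is bonded to the same unlabelled methylene carbon, which closes the ring. This ring carries no substituent as drawn, and the methoxy group is the one substituent on either molecule beyond the ketene oxygen.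

Two bonds form between the molecules. C2-C1 joins the carbon that bears the methoxy group to one alkene carbon, and C9-C3 joins the central ketene carbon to the other. C2-C9 drops to a single bond, and C3-C1 drops to a single bond. The carbon-oxygen double bond at C9 stays as drawn, as do the bonds from C1 and C3 to the methylene carbon, and no bond breaks.

The product `CO[C@H:2]1[C:9](=O)[C@@H:3]2C[C@@H:1]21` has a new four-membered ring made up of C2, C9, C3 and C1, and this ring shares the C3-C1 bond with the three-membered ring of the former alkene. C2 keeps its methoxy group and hydrogen, and C9 is now the carbonyl carbon of a ketone in the new ring. The product is drawn with a defined configuration at C2, C3 and C1.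

Counted from the separated molecules; in this class two molecules meet at the saddle point; all at B3LYP-D3(BJ)/def2-SVP in the gas phase, the geometries and harmonic frequencies too. Added here is the change in zero-point energy, the energy that a molecule's vibrations keep even at absolute zero. 4.4 kcal/mol in electronic energy, 6.0 kcal/mol with zero-point energy: a correction of +1.6 kcal/mol. Four in five of 86 counted reactions of the class show a correction from +0.9 kcal/mol to +1.9 kcal/mol, median +1.4 kcal/mol. Adding 1.4 kcal/mol to the electronic barrier of each of these reactions gave the one with zero-point energy to within 0.5 kcal/mol in at least four cases in five: the margin to keep. For this reaction the sum is 5.8 kcal/mol, the computed barrier 6.0 kcal/mol: a gap of 0.2 kcal/mol, inside the margin.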